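`[CH:8]#[N+:4][O-:5].C=CC(=O)OC[CH:3]=[CH2:6]`

Look with me at the bonds this step has to deal with. C8-C3 forms and O5-C6 forms; nothing on the list of the drawn bonds breaks. The triple bond C8-N4 drops to a double bond, and the double bond C3-C6 drops to a single bond. Here are the two molecules you start with: `[CH:8]#[N+:4][O-:5]` and `C=CC(=O)OC[CH:3]=[CH2:6]`. The small one carries a formal positive charge on N4 and a formal negative charge on O5. The other one holds two alkene groups, and the labels tell you which of them reacts: the allyl end, C3 and C6, on the alkoxy side of the ester group. The product is `C=CC(=O)OC[C@@H:3]1[CH:8]=[N:4][O:5][CH2:6]1`, a ring of five atoms as drawn, with the acrylate part untouched.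

What does the saddle point look like? There the reacting atoms C8, N4, O5, C6 and C3 form a ring of five atoms. Its structure, and those of the minima on both sides, were optimised at B3LYP-D3(BJ)/def2-SVP; each other level named below is a single point on those structures.

Now you need a convention for the energies: unless something else is named, an energy here is an electronic energy at B3LYP-D3(BJ)/def2-SVP in the gas phase, and a barrier is counted from the separated molecules.

How high is the barrier, and how does the number differ when you keep the structures and exchange the level? Take the shifts one by one. The neighbouring level comes without the added correction term: in electronic energy in the gas phase, the change from B3LYP-D3(BJ)/def2-SVP to B3LYP/def2-SVP//B3LYP-D3(BJ)/def2-SVP raises the barrier, counted from the separated molecules, by 5.3 kcal/mol. Next, keep that term and exchange the basis set: in electronic energy in the gas phase, the change from B3LYP-D3(BJ)/def2-SVP to B3LYP-D3(BJ)/6-31G(d)//B3LYP-D3(BJ)/def2-SVP lowers the barrier, counted from the separated molecules, by 2.6 kcal/mol. Then exchange both parts of the name: in electronic energy in the gas phase, the change from B3LYP-D3(BJ)/def2-SVP to ωB97X-D/6-311+G(d,p)//B3LYP-D3(BJ)/def2-SVP raises the barrier, counted from the separated molecules, by 4.3 kcal/mol.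

And the barriers themselves, in the same order of levels? You can now write them side by side in your notes: keeping the structures of the saddle point and of the minima on both sides as B3LYP-D3(BJ)/def2-SVP gave them, the barrier in electronic energy above the separated molecules in the gas phase is 10.0 kcal/mol at B3LYP-D3(BJ)/def2-SVP, 15.2 kcal/mol at B3LYP/def2-SVP, 7.4 kcal/mol at B3LYP-D3(BJ)/6-31G(d) and 14.2 kcal/mol at ωB97X-D/6-311+G(d,p).

What about the energy of the whole step? At the geometry's own level the calculation finds a reaction energy in electronic energy between the separate, relaxed molecules of the two sides at B3LYP-D3(BJ)/def2-SVP in the gas phase that comes to -43.6 kcal/mol. The second level yields a reaction energy in electronic energy between the separate, relaxed molecules of the two sides at B3LYP/def2-SVP//B3LYP-D3(BJ)/def2-SVP in the gas phase that comes to -37.6 kcal/mol. With the third you get a reaction energy in electronic energy between the separate, relaxed molecules of the two sides at B3LYP-D3(BJ)/6-31G(d)//B3LYP-D3(BJ)/def2-SVP in the gas phase that comes to -48.8 kcal/mol. The fourth level closes the row with a reaction energy in electronic energy between the separate, relaxed molecules of the two sides at ωB97X-D/6-311+G(d,p)//B3LYP-D3(BJ)/def2-SVP in the gas phase that comes to -46.4 kcal/mol.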